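The question: how do the two orientations in which the nitrile sulfide `CC(=O)c1ccc(C#[N+][S-])cc1` can add across the bromoalkyne `CC#CBr` compare in their transition states and barriers?

Both paths start from these same two molecules, which with labels read `CC(=O)c1ccc([C:4]#[N+:5][S-:6])cc1` and `C[C:2]#[C:8]Br`. In the nitrile sulfide, C4 carries the ring with the acetyl group and is triply bonded to N5, and N5 is bonded to S6. In the bromoalkyne, C2 carries the methyl group, C8 carries the bromine, and a triple bond joins C2 and C8. The two alkyne carbons thus differ in their substituent alone. In each path two bonds form, one from C4 and one from S6, so each path has a carbon-carbon bond and a carbon-sulfur bond to make. Each product holds a five-membered ring of three carbons, one nitrogen and one sulfur, with the acetylphenyl ring attached.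

The fork is the question of which alkyne carbon goes to which end. On the bromo-bearing carbon at sulfur path, C4-C2 forms and S6-C8 forms, and the product is `CC(=O)c1ccc(-c2nsc(Br)c2C)cc1`, in the reaction `CC(=O)c1ccc([C:4]#[N+:5][S-:6])cc1.C[C:2]#[C:8]Br>>CC(=O)c1ccc(-[c:4]2[n:5][s:6][c:8](Br)[c:2]2C)cc1`. On the bromo-bearing carbon at carbon path, C4-C8 forms and S6-C2 forms, and the product is `CC(=O)c1ccc(-c2nsc(C)c2Br)cc1`, in the reaction `CC(=O)c1ccc([C:4]#[N+:5][S-:6])cc1.C[C:2]#[C:8]Br>>CC(=O)c1ccc(-[c:4]2[n:5][s:6][c:2](C)[c:8]2Br)cc1`. The two products are isomers that differ in the places of bromine and methyl.

Two terms need fixing here: by bond order is meant the Wiberg bond order in the IAO basis, by charge the IAO charge, at B3LYP-D3(BJ)/def2-SVP. Three questions are then open. How long are the forming bonds at each transition state, and has one of them come further than the other? How high is each barrier? In what do the two transition states differ in charge?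

Take the bromo-bearing carbon at sulfur path. Its optimised structure shows C4-C2 at 2.42 Å and S6-C8 at 2.63 Å at the transition state of the bromo-bearing carbon at sulfur path. As for their progress, at the transition state of the bromo-bearing carbon at sulfur path, S6-C8 and C4-C2 are about equally far along. The bromo-bearing carbon at carbon path also has one new bond from C4 and one from S6, and its saddle point shows C4-C8 at 2.37 Å and S6-C2 at 2.72 Å at the transition state of the bromo-bearing carbon at carbon path. Here again, for progress, at the transition state of the bromo-bearing carbon at carbon path, S6-C2 and C4-C8 are about equally far along. Along each reaction as a whole, the transition state is early in both paths.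

How high, then, are the barriers? Here barriers are counted from the separated molecules; unless something else is named they are given in electronic energy, in the gas phase, at ωB97M-V/def2-TZVP//B3LYP-D3(BJ)/def2-SVP. In the calculation, going from the bromo-bearing carbon at carbon path to the bromo-bearing carbon at sulfur path raises the barrier in electronic energy above the separated molecules at ωB97M-V/def2-TZVP//B3LYP-D3(BJ)/def2-SVP in the gas phase by 1.9 kcal/mol, from 12.5 kcal/mol to 14.4 kcal/mol. The bromo-bearing carbon at carbon path is favoured over the bromo-bearing carbon at sulfur path, of the paths computed. A second pair of barriers stands beside these: the barrier in electronic energy above the separated molecules at B3LYP-D3(BJ)/def2-SVP in the gas phase on the bromo-bearing carbon at carbon path, 9.3 kcal/mol, is lower than that on the bromo-bearing carbon at sulfur path, 11.2 kcal/mol. For the full reaction from the two molecules to each ring, the reaction energy in electronic energy between the separate, relaxed molecules of the two sides at ωB97M-V/def2-TZVP//B3LYP-D3(BJ)/def2-SVP in the gas phase on the bromo-bearing carbon at sulfur path, -88.2 kcal/mol, is higher than that on the bromo-bearing carbon at carbon path, -89.8 kcal/mol.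

In what do the two transition states differ? The alkyne carbons trade places between the paths, and their charges are the place to begin. One structure has C2 with a charge of -0.08 e at the transition state of the bromo-bearing carbon at sulfur path and C8 with a charge of -0.20 e. The other has C8 with a charge of -0.25 e at the transition state of the bromo-bearing carbon at carbon path and C2 with a charge of -0.01 e. Next comes the carbon of the nitrile sulfide: the charge on C4 at the transition state of the bromo-bearing carbon at carbon path, 0.13 e, and that at the transition state of the bromo-bearing carbon at sulfur path, 0.11 e, are about the same. The remaining reacting end is S6: the charge on S6 at the transition state of the bromo-bearing carbon at sulfur path, 0.08 e, is more positive than that at the transition state of the bromo-bearing carbon at carbon path, 0.04 e.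

Does the charge on S6 at the transition state go along with the barrier in this pair?

In this pair the lower barrier in electronic energy above the separated molecules at ωB97M-V/def2-TZVP//B3LYP-D3(BJ)/def2-SVP in the gas phase goes with the less positive charge on S6 at the transition state.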